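The first thought on seeing `CC(N)[C:2](=[O:9])[CH:1](C)[OH:3]>>CC(N)[CH:2]([OH:9])[C:1](C)=[O:3]` is a swap: the carbonyl and the hydroxyl trade places along a two-carbon unit. In the starting material C2 carries the carbonyl oxygen O9, and its neighbour C1 carries a methyl group, H1 and the hydroxyl O3-H3. The other side of C2 holds a carbon with an amino group and a methyl group, and that carbon goes through unchanged. In the product the former H1 is on C2, the former H3 is on O9, and O3 is the carbonyl oxygen on C1. So C2-H1 and O9-H3 form, C1-H1 and O3-H3 break, C1-O3 rises to a double bond and C2-O9 drops to a single bond.

From those structures the forecaster pictured one concerted step with two hydrogens in motion. The forecaster reasoned that H1 would travel from C1 to C2 as a hydride while H3 would pass from O3 to O9. It thought the hydride would have to sit over the middle of the carbon-carbon bond. It reasoned that this tight arrangement would push the barrier up. The forecaster expected the amino-bearing carbon to shift the energetics only slightly, since that carbon would have no direct conjugation with the reacting centres. The forecaster reasoned that reactant and product were ketones of similar type, so the reaction should be close to thermoneutral. It concluded that the transition state should be central. It expected C2-H1 to be clearly stretched at that point. It reasoned that H3 shared between two oxygens should be roughly equidistant from each, so O3-H3 should be stretched beyond its normal value.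

Now to the calculation, starting with the saddle point itself, which has a single imaginary frequency of 956i cm-1. Of the stretching of the four forming and breaking bonds in the imaginary mode, C1-H1 makes up 36%, and of the stretching of the four forming and breaking bonds in the imaginary mode, O3-H3 makes up 9%.

Take the carbon that receives H1 next, where the calculation has C2-H1 at 1.11 Å at the product end of the path and C2-H1 at 1.33 Å at the transition state. The forecast of 1.35 Å for C2-H1 came out 0.02 Å too long, which counts as a hit. The carbon that gives H1 up shows C1-H1 at 1.10 Å at the reactant end of the path and C1-H1 at 1.54 Å at the transition state.

Over on the oxygen side, the hydroxyl starts with O3-H3 at 0.97 Å at the reactant end of the path and moves on to O3-H3 at 1.07 Å at the transition state. The forecast of 1.20 Å for O3-H3 came out 0.13 Å too long. The new partner of H3 comes in with O9-H3 at 1.51 Å and O9-H3 at 0.98 Å at the product end of the path. At the transition state H3 is thus still nearer to O3 than to O9, not roughly equidistant as forecast.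

A word on terms for the electrons: by bond order is meant the Wiberg bond order in the IAO basis, by charge the IAO charge, at B3LYP-D3(BJ)/def2-SVP. The old carbonyl carbon is worth a look, and the calculation sets C2 with a charge of 0.36 e at the reactant end of the path beside C2 with a charge of 0.19 e at the transition state. Its oxygen has O9 with a charge of -0.41 e at the reactant end of the path beside O9 with a charge of -0.59 e at the transition state. At the alcohol end the carbon has C1 with a charge of 0.07 e at the reactant end of the path beside C1 with a charge of 0.27 e at the transition state. The hydroxyl oxygen has O3 with a charge of -0.54 e at the reactant end of the path beside O3 with a charge of -0.43 e at the transition state.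

The two carbon-oxygen bonds meet at the saddle point with a C1-O3 bond order of 1.30 and a C2-O9 bond order of 1.34. For the carbon side of the hydrogen traffic, C2-H1 stands at 53% of its change in bond order, and C1-H1 stands at 65% of its change in bond order. For the oxygen side, O9-H3 stands at 25% of its change in bond order, and O3-H3 stands at 27% of its change in bond order. On average the four forming and breaking bonds stand at 43% of their change in bond order. As for where the saddle point stands on the path, the blind forecast that the transition state would be central holds: the transition state is central.

The energy bill comes last. Energies are given in electronic energy at ωB97M-V/def2-TZVP//B3LYP-D3(BJ)/def2-SVP in the gas phase, unless something else is named, and a barrier is counted from the minimum at the reactant end of the path. The swap comes with a -1.4 kcal/mol reaction energy in electronic energy between the minima at the two ends of the path at ωB97M-V/def2-TZVP//B3LYP-D3(BJ)/def2-SVP in the gas phase. The climb to the saddle point comes out as a barrier in electronic energy above the minimum at the reactant end of the path at ωB97M-V/def2-TZVP//B3LYP-D3(BJ)/def2-SVP in the gas phase that comes to 41.4 kcal/mol. The blind forecast of 52.0 kcal/mol for the barrier in electronic energy above the minimum at the reactant end of the path at ωB97M-V/def2-TZVP//B3LYP-D3(BJ)/def2-SVP in the gas phase came out 10.6 kcal/mol too high.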